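Bonds to make and break, named by atom label, start from this drawing: `C[C@:6]1(N)C[CH-:9][C:8](=[CH2:3])[N@H+:5]1C>>C[C:6]1(N)C[CH:9]1[C:8](=[CH2:3])[NH:5]C`. The steps of one class all share one pattern of changing bonds between the same elements; in this step a carbon-carbon bond forms and a carbon-nitrogen bond breaks; the members are steps that start from one molecule, taken from a public data set and computed anew. In the steps of one class the same bonds change and the same ones share an atom; the members have at most 10 non-hydrogen atoms.

C6-C9 is the bond to make and C6-N5 the bond to break. The reactant `[CH2:3]=[C:8]1[CH-:9]C[C@:6](C)(N)[N@@H+:5]1C` is a five-membered ring of one nitrogen and four carbons, with two opposite formal charges in one neutral molecule: N5 carries the positive charge and C9 the negative one. N5 bears a hydrogen and a methyl group, and the ring bonds it to C6 and C8. C6 bears a methyl group and an amino group, and a ring methylene links it to C9. C9 bears one hydrogen and is bonded to C8. C8 carries a double bond to the methylene end C3. In the product `[CH2:3]=[C:8]([NH:5]C)[CH:9]1C[C:6]1(C)N` the new C6-C9 bond closes a three-membered ring with the former ring methylene, and the five-membered ring is open, C6-N5 being lost. C6 now has its methyl and amino groups on this three-membered ring, C9 bears the side chain through C8, and N5 is a neutral amine nitrogen on C8 with its hydrogen and methyl group. The formal charges on C9 and N5 are gone.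

Electronic energies in the gas phase, barriers from the minimum at the reactant end of the path; both levels on geometries from B3LYP-D3(BJ)/def2-SVP. This step's barrier reads 10.0 kcal/mol at B3LYP/def2-SVP and 10.3 kcal/mol at B3LYP-D3(BJ)/def2-SVP, a move by +0.3 kcal/mol. For that change the class's median is +0.3 kcal/mol over 155 steps computed alike; eight of ten lie between -0.3 kcal/mol and +0.8 kcal/mol; this step lies inside that span. A small median move, +0.3 kcal/mol: the allowance is what to mind; for a next step computed alike expect the barrier at B3LYP-D3(BJ)/def2-SVP within 0.6 kcal/mol of its barrier at B3LYP/def2-SVP plus the class's median: of the steps counted, eight of ten or more bear that out. For this step the sum of 10.0 kcal/mol and the median is 10.3 kcal/mol; the barrier at B3LYP-D3(BJ)/def2-SVP is 10.3 kcal/mol, 0.0 kcal/mol away, within the allowance; without the median the distance is 0.3 kcal/mol. This step is itself among the 155 steps counted.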